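I start with the drawn structures. The dipole is `C=C[C:8]#[N+:7][O-:5]`. C8 bears a vinyl group, and N7 and O5 continue the chain, with the formal charges on N7 and O5. The alkene is `[CH2:6]=[CH:9]COC`. C6 is the unsubstituted methylene end. C9 bears the methoxymethyl group. The C8-C6 bond forms and the O5-C9 bond forms. C6-C9 drops to a single bond, and C8-N7 drops to a double bond. The product is `C=CC1=NO[C@H](COC)C1`, a ring of five atoms.

How high should the climb be? The forecaster reasoned that the cost would come from bending the linear dipole and from partly giving up the alkene pi bond. It thought that the vinyl group would steady the dipole slightly and, mistakenly, that the group would not shift the frontier gap against a plain alkyl analogue, when conjugation in fact narrows that gap. It reasoned also that no large groups would be there to bring the barrier down. For the energy of reaction, the forecaster argued that two pi bonds would be traded for two sigma bonds, and that the dipole would shed its dipolar character. It expected a strongly exothermic step.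

Now I need a convention: barriers are counted from the separated molecules; unless something else is named they are given in electronic energy, in the gas phase, at ωB97M-V/def2-TZVP//B3LYP-D3(BJ)/def2-SVP. The calculation finds a 13.0 kcal/mol barrier in electronic energy above the separated molecules at ωB97M-V/def2-TZVP//B3LYP-D3(BJ)/def2-SVP in the gas phase. The blind forecast of 13.0 kcal/mol for the barrier in electronic energy above the separated molecules at ωB97M-V/def2-TZVP//B3LYP-D3(BJ)/def2-SVP in the gas phase came out exactly right, which counts as a hit. On the energy of reaction, the blind forecast of -45.0 kcal/mol for the reaction energy in electronic energy between the separate, relaxed molecules of the two sides at ωB97M-V/def2-TZVP//B3LYP-D3(BJ)/def2-SVP in the gas phase came out 8.3 kcal/mol too high.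

Next I go through the kinds of energy in turn. With vibrations in, I get a 14.2 kcal/mol barrier in electronic energy with zero-point energy above the separated molecules at ωB97M-V/def2-TZVP//B3LYP-D3(BJ)/def2-SVP in the gas phase. Then comes a 13.6 kcal/mol barrier in enthalpy above the separated molecules at ωB97M-V/def2-TZVP//B3LYP-D3(BJ)/def2-SVP in the gas phase. The free energy is next, and there going from electronic energy to free energy (harmonic, 1 atm) at B3LYP-D3(BJ)/def2-SVP in the gas phase raises the barrier, counted from the separated molecules, by 13.5 kcal/mol. With the low modes treated differently, the same saddle point stands as a 27.1 kcal/mol barrier in free energy (low modes after Grimme, 1 atm) above the separated molecules at ωB97M-V/def2-TZVP//B3LYP-D3(BJ)/def2-SVP in the gas phase. The standard state of a free energy fixes the concentration or pressure at which every species is counted, and for dissolved species the usual choice is one mole per litre. At that state I read a 25.2 kcal/mol barrier in free energy (low modes after Grimme, 1 M) above the separated molecules at ωB97M-V/def2-TZVP//B3LYP-D3(BJ)/def2-SVP in the gas phase.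

Now I move the starting point of the count. The two partners can form a complex. From there the computed value is an 18.3 kcal/mol barrier in electronic energy above the complex of the two partners at ωB97M-V/def2-TZVP//B3LYP-D3(BJ)/def2-SVP in the gas phase. In free energy the same zero gives a 19.6 kcal/mol barrier in free energy (low modes after Grimme, 1 atm) above the complex of the two partners at ωB97M-V/def2-TZVP//B3LYP-D3(BJ)/def2-SVP in the gas phase. At the level of the geometry, counted from the complex of the two partners the barrier in electronic energy at B3LYP-D3(BJ)/def2-SVP in the gas phase is 7.8 kcal/mol higher than counted from the separated molecules. The depth of the complex is no sharp number here: in a double-zeta basis close partners borrow each other's basis functions, and that lowers both the complex and the transition state by a few kcal/mol against the separated molecules.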